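`O=c1o[cH:3][cH:1][cH:8][cH:6]1.Brc1ccc([CH:5]=[CH2:9])cc1`

The ring oxygen of the pyrone sits on C3 and the carbonyl carbon sits on C6, while C1 and C8 lie between these two ring positions. The pyrone is a six-membered ring with one ring oxygen and one carbonyl group. In the alkene partner, a para-bromophenyl group sits on C5, and C9 is a methylene end.

The step as drawn is `O=c1o[cH:3][cH:1][cH:8][cH:6]1.Brc1ccc([CH:5]=[CH2:9])cc1>>O=C1O[C@@H:3]2[CH:1]=[CH:8][C@H:6]1[C@@H:5](c1ccc(Br)cc1)[CH2:9]2`.

As drawn, from left to right, this step is a Diels-Alder reaction of a 2-pyrone with an alkene.

C6-C5 forms, C3-C9 forms, and C8-C1 rises to a double bond. C5-C9, C6-C8 and C1-C3 each drop to a single bond.

The forecaster reasoned that the ring would have to give up its delocalization to react, which should raise the barrier. The forecaster expected the alkene to be only mildly activated by its aryl ring. The forecaster judged neither partner to be strongly polarized, and it expected one transition state with no intermediate. The forecaster expected C5 to stay more distant at the transition state, because charge or spin would be best stabilized on that aryl-bearing carbon. The unsubstituted end C9 should approach C3 more readily. The forecaster mistakenly thought C3 the more electron-rich end of the ring (that end is in fact C6), and reasoned that this should also favour early bond formation at C3. So C3-C9 should form earlier than C6-C5. The forecaster reasoned that the lost delocalization and the mildly activated alkene would push bond formation onward, and it concluded that the transition state would be central.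

What follows is electronic energy at B3LYP-D3(BJ)/def2-SVP in the gas phase wherever nothing else is named, with each barrier counted from the complex of the two partners. Throughout, the bond orders are of Wiberg's kind, in the IAO basis.

Where does the transition state lie? The transition state comes at 41% of the stretch of the path in which the bonds change. For the pair C6-C5 and C3-C9, at 41% of the stretch of the path in which the bonds change the electronic energy at B3LYP-D3(BJ)/def2-SVP in the gas phase is 21.0 kcal/mol above the complex of the two partners, with C6-C5 at 2.50 Å (bond order 0.25), C3-C9 at 1.99 Å (0.51).

How high is this climb? The calculation gives a 24.2 kcal/mol barrier in electronic energy above the complex of the two partners at ωB97M-V/def2-TZVP//B3LYP-D3(BJ)/def2-SVP in the gas phase. The path's own figure is a 21.0 kcal/mol barrier in electronic energy above the complex of the two partners at B3LYP-D3(BJ)/def2-SVP in the gas phase. The blind forecast of 24.0 kcal/mol for the barrier in electronic energy above the complex of the two partners at B3LYP-D3(BJ)/def2-SVP in the gas phase lies 3.0 kcal/mol over the calculated value.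

On position, the blind forecast that the transition state would be central does not hold: the two forming bonds have made 39% of their change in bond order at the transition state, on average: by that measure (under 40% early, over 60% late) it is early; where it lies on the way, in per cent of the stretch, is another measure.

Do C3-C9 and C6-C5 change together or one after the other? The blind forecast that C3-C9 would change before C6-C5 along the path holds: along the path C3-C9 changes before C6-C5. At the transition state, C3-C9 is further along than C6-C5. C3-C9 reaches half of its change at 40% of the stretch of the path in which the bonds change, while C6-C5 reaches half of its change at 61% of that stretch. On the form of the path, the blind forecast that the path would run in one stage holds: along the path the bonds change in one stage.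

Then, for C6-C5 and C3-C9, at 96% of the stretch of the path in which the bonds change the electronic energy at B3LYP-D3(BJ)/def2-SVP in the gas phase is 6.6 kcal/mol below the complex of the two partners, with C6-C5 at 1.80 Å (bond order 0.82), C3-C9 at 1.56 Å (0.96).

The point at 96% of that stretch is not the path's end: its energy stands 9.1 kcal/mol above the minimum at the product end of the path. The whole step carries a reaction energy of -15.7 kcal/mol in electronic energy between the minima at the two ends of the path at B3LYP-D3(BJ)/def2-SVP in the gas phase. This step's reaction energy is better taken from ωB97M-V/def2-TZVP, which on the same geometries gives -22.9 kcal/mol.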